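`[O:2]=[CH2:9].C=[C:8](ON)[O:3]C`

The bonds to make and break, C9-O3, C8-O2 and C8-O3, all lie in this reaction: `[O:2]=[CH2:9].C=[C:8](ON)[O:3]C>>C=[C:8](ON)[O:2][CH2:9][O:3]C`. The bonds that change in this step: two carbon-oxygen bonds form, a carbon-oxygen bond breaks and a carbon-oxygen double bond becomes a single bond; the members of its class, steps that start from two molecules, drawn from a public data set and recomputed here, share this pattern. Of a structure only the changing bonds, and which of them have an atom in common, decide on membership; 10 non-hydrogen atoms is the largest member's size. The first molecule is formaldehyde, `[O:2]=[CH2:9]`, with O2 double-bonded to C9 and two hydrogens on C9. The second, `C=[C:8](ON)[O:3]C`, is a small alkene whose inner carbon C8 carries, besides its double bond to a terminal methylene carbon, two oxygens. One is O3, which bears a methyl group; the other bears an amino group, making an aminooxy group on C8. C8-O3 breaks and C9-O3 forms, which hands the methoxy group from C8 to C9. C8-O2 forms and C9-O2 drops to a single bond. At the saddle point the reacting atoms C8, O2, C9 and O3 form a ring of four atoms. What is new in `C=[C:8](ON)[O:2][CH2:9][O:3]C` is a methylene carbon, C9, held between two oxygens: O2, which ties it to C8, and O3 with its methyl group. Neither starting molecule carries a formal charge as drawn, and neither does the product. Geometries from B3LYP-D3(BJ)/def2-SVP; on them electronic energies in the gas phase, barriers from the separated molecules. The barrier of this step: 47.7 kcal/mol at B3LYP-D3(BJ)/def2-SVP; 51.9 kcal/mol at ωB97M-V/def2-TZVP; the move, +4.2 kcal/mol. In its class, 102 steps computed alike, the same change comes to +2.9 kcal/mol in the median and to between +1.4 kcal/mol and +4.6 kcal/mol in eight of ten: this step lies inside that span. The barrier at ωB97M-V/def2-TZVP of a next step computed alike is estimated by its barrier at B3LYP-D3(BJ)/def2-SVP with the class's median added, give or take 1.7 kcal/mol: of the steps counted, eight of ten or more bear that out. This step itself: 47.7 kcal/mol at B3LYP-D3(BJ)/def2-SVP against 51.9 kcal/mol at ωB97M-V/def2-TZVP, 4.2 kcal/mol apart; with the median added 50.6 kcal/mol, 1.3 kcal/mol apart: within the allowance. The 102 steps counted include this step.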